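The ring of `[cH:8]1[cH:10][n:6][n:4][cH:11][n:3]1` has six atoms, three of them nitrogen. In it C11 sits between N3 and N4, while C10 has N6 on one side and C8 on the other. In `[CH2:5]=[CH:1][Se]C` the methylseleno group stands on C1, and C5 is an unsubstituted methylene end. The step in full is `[cH:8]1[cH:10][n:6][n:4][cH:11][n:3]1.C[Se][CH:1]=[CH2:5]>>C[Se][C@H:1]1[C@H:10]2[CH:8]=[N:3][C@H:11]([N:4]=[N:6]2)[CH2:5]1`.

The step drawn here, read from left to right, is a Diels-Alder reaction of an azine with an alkene.

Two new bonds form, C10-C1 and C11-C5. In the bicyclic product N6-N4 and C8-N3 are double bonds, and C1-C5 is a single bond.

The forecaster reasoned that the methylseleno group should ease the addition compared with a bare alkene, but not dramatically. It reasoned that selenium would be a weaker donor than an amino group. The forecaster expected the stabilisation of the ring to be paid for at the transition state, and that this cost would keep the barrier up. For the overall change, the forecaster reasoned that two new carbon-carbon bonds would come at the cost of two pi bonds and the stabilisation of the ring. It expected the reaction to release energy, though less than additions to ordinary dienes would.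

What follows is electronic energy at ωB97M-V/def2-TZVP on geometries from B3LYP-D3(BJ)/def2-SVP in the gas phase wherever nothing else is named, with each barrier counted from the separated molecules. The calculation arrives at a barrier of 20.1 kcal/mol in electronic energy above the separated molecules at ωB97M-V/def2-TZVP//B3LYP-D3(BJ)/def2-SVP in the gas phase. The blind forecast of 22.0 kcal/mol for the barrier in electronic energy above the separated molecules at ωB97M-V/def2-TZVP//B3LYP-D3(BJ)/def2-SVP in the gas phase lies 1.9 kcal/mol over the calculated value and counts as a hit.

Two partners offer a second starting point. That start yields a barrier of 25.6 kcal/mol in electronic energy above the complex of the two partners at ωB97M-V/def2-TZVP//B3LYP-D3(BJ)/def2-SVP in the gas phase. Counted from the complex of the two partners the barrier in electronic energy at B3LYP-D3(BJ)/def2-SVP in the gas phase is 8.0 kcal/mol higher than counted from the separated molecules. One caution: in a basis of this size each partner borrows the other's basis functions once the two are close, which lowers the complex and the transition state by a few kcal/mol against the separated molecules (basis-set superposition).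

The same geometries can also be scored with other functionals. With the saddle point and the minima on both sides kept as optimised at B3LYP-D3(BJ)/def2-SVP, the barrier in electronic energy above the separated molecules in the gas phase comes to 15.9 kcal/mol at B3LYP-D3(BJ)/def2-SVP, 15.0 kcal/mol at PBE0-D3(BJ)/def2-TZVP, 19.1 kcal/mol at ωB97X-D/def2-SVP and 20.1 kcal/mol at ωB97M-V/def2-TZVP. Each entry can equally be taken as a shift from the first. Going from B3LYP-D3(BJ)/def2-SVP to PBE0-D3(BJ)/def2-TZVP//B3LYP-D3(BJ)/def2-SVP, in electronic energy in the gas phase, moves the barrier, counted from the separated molecules, by 0.9 kcal/mol, which counts as about the same. Going from B3LYP-D3(BJ)/def2-SVP to ωB97X-D/def2-SVP//B3LYP-D3(BJ)/def2-SVP, in electronic energy in the gas phase, raises the barrier, counted from the separated molecules, by 3.2 kcal/mol.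

Continuum models of a surrounding medium come last. Going from the gas phase to a conductor-like polarizable continuum model of toluene at B3LYP-D3(BJ)/def2-SVP, in electronic energy, moves the barrier, counted from the separated molecules, by 0.4 kcal/mol, which counts as about the same. Going from the gas phase to the SMD (solvation model based on density) continuum model of toluene at B3LYP-D3(BJ)/def2-SVP, in electronic energy, raises the barrier, counted from the separated molecules, by 1.5 kcal/mol. Going from the gas phase to a conductor-like polarizable continuum model of acetonitrile at B3LYP-D3(BJ)/def2-SVP, in electronic energy, moves the barrier, counted from the separated molecules, by 0.6 kcal/mol, which counts as about the same.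

The step ends in the bicyclic product. The path closes with a reaction energy of -12.8 kcal/mol in electronic energy between the minima at the two ends of the path at ωB97M-V/def2-TZVP//B3LYP-D3(BJ)/def2-SVP in the gas phase. Beside it stands a reaction energy of -7.0 kcal/mol in electronic energy between the minima at the two ends of the path at B3LYP-D3(BJ)/def2-SVP in the gas phase. The final figure is a reaction energy of -18.3 kcal/mol in electronic energy between the separate, relaxed molecules of the two sides at ωB97M-V/def2-TZVP//B3LYP-D3(BJ)/def2-SVP in the gas phase. The blind forecast of -17.0 kcal/mol for the reaction energy in electronic energy between the separate, relaxed molecules of the two sides at ωB97M-V/def2-TZVP//B3LYP-D3(BJ)/def2-SVP in the gas phase lies 1.3 kcal/mol over the calculated value and counts as a hit.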